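`C[S@@:5](=[O:7])[CH2:6][CH2:3]c1ccc(C#N)cc1>>C[S:5][OH:7].N#Cc1ccc([CH:3]=[CH2:6])cc1`

`C[S@@:5](=[O:7])[CH2:6][CH2:3]C=O>>C[S:5][OH:7].O=C[CH:3]=[CH2:6]`

The two reactions drawn here belong to one class: read from left to right, each is a sulfoxide syn elimination.

What stays the same: the reacting part. In both the 4-cyanophenyl member and the formyl member the reactant is a methyl sulfoxide. Sulfur S5 carries a methyl group, oxygen O7 and the methylene carbon C6, and C6 is joined to C3, which carries H3. Both reactions change the same bonds: H3-O7 forms, H3-C3 breaks, C6-S5 breaks, S5-O7 drops to a single bond, and C3-C6 rises to a double bond.

The one group that differs sits directly on C3, a reacting atom: C3 gives up H3 and ends up in the new double bond. In the 4-cyanophenyl member, that group is a benzene ring joined to C3 through one ring carbon, with the cyano group on the ring carbon opposite. In the formyl member, it is a formyl group, its carbonyl carbon bonded straight to C3.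

Each reaction gives two molecules. One is the same for both: a sulfenic acid, with the methyl group and O7 on S5 and the former H3 now on O7. The other is an alkene with C6 as its terminal methylene and the group that differs still on C3.

No structure is optimised anew in the solvent model: the geometries are the gas-phase ones; both members' barriers are counted from the reactant at its lowest located minimum; the numbers compared are electronic energies at B3LYP-D3(BJ)/def2-SVP; a gap is called only where it is larger than 1.0 kcal/mol.

In the gas phase one finds a barrier of 22.6 kcal/mol for the 4-cyanophenyl member and of 13.7 kcal/mol for the formyl member: the two lie 8.9 kcal/mol apart, and the formyl member has the lower barrier.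

The 4-cyanophenyl member's barrier stands at 24.1 kcal/mol and the formyl member's at 15.5 kcal/mol in a conductor-like polarizable continuum model of acetonitrile: the two lie 8.6 kcal/mol apart, and the formyl member has the lower barrier.

The barriers move by +1.5 kcal/mol for the 4-cyanophenyl member and by +1.8 kcal/mol for the formyl member between the gas phase and the conductor-like model of acetonitrile; with its sign, as the formyl member's barrier less the 4-cyanophenyl member's, the gap reads -8.9 kcal/mol and then -8.6 kcal/mol: a move of 0.3 kcal/mol.

Taking the counted pairs of the class together, 74 pairs of 69 reactions, the median size of a barrier's move is 1.8 kcal/mol, that of a gap's move 0.5 kcal/mol; 1.5 kcal/mol or less is the move of eight gaps in ten; counted over the 59 pairs whose gap is called in the gas phase: the same order in the conductor-like model of acetonitrile in 53, the other order in 2, too close to call in 4; the count takes in this pair too.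

Should a further pair of this class come up, the gap in the conductor-like model of acetonitrile is estimated as the gap in the gas phase, plus or minus 1.5 kcal/mol in eight cases of ten; a single barrier is another matter: its median move, 1.8 kcal/mol, is at least twice the gap's, 0.5 kcal/mol; what is counted is what the change of medium does to a pair's gap, not the error of the continuum model.

This pair's own move of the gap, 0.3 kcal/mol, lies within the 1.5 kcal/mol that covers eight cases of ten; the formyl member has the lower barrier in the gas phase and in the conductor-like model of acetonitrile alike: the order holds.

How often such an estimate holds was counted on some computed cases of the class; for further cases it may hold less often.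

The def2-SVP basis is too small for the bonds of oxidised sulfur. The gas-phase barriers are better taken from ωB97M-V/def2-TZVP, which on the same geometries gives 33.1 kcal/mol for the 4-cyanophenyl member and 22.2 kcal/mol for the formyl member.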